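`COCC[C:1]1(CCOC)[N:7]=[N:5][CH2:3][S:8]1`

Two bonds have to break: C3-N5 and N7-C1. No bond forms as drawn. I write the reaction out to keep the atoms in view: `COCC[C:1]1(CCOC)[N:7]=[N:5][CH2:3][S:8]1>>COCC[C-:1](CCOC)[S+:8]=[CH2:3].[N:7]#[N:5]`. As drawn, from left to right, this step is a loss of dinitrogen from a 2,5-dihydro-1,3,4-thiadiazole to a reactive thiocarbonyl ylide, which goes on to a thiirane in the Barton-Kellogg olefination.

Now the left side. The drawn reactant holds a ring of five atoms. Going round it I meet C1, N7, N5, C3 and S8, and S8 closes back onto C1. C1 carries two identical methoxyethyl chains and stands between N7 and S8. C3 is a methylene carbon between N5 and S8. N5 and N7 share a double bond. Neither chain has a bond on my list.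

Now the right side. The ring is gone. N5 and N7 leave as a free molecule, and N5-N7 rises to a triple bond. C3-S8 rises to a double bond. S8 carries a formal positive charge and C1 a formal negative charge. C1 stays bonded to S8, and both chains stay on C1. So the nitrogen pair comes away from both carbons, and the sulfur keeps both carbons. That much I can read from the drawing alone.

What stays open is the energy and the geometry along the path. I have two breaking bonds to watch, and I fix the terms. Unless the sentence names something else, read every energy as electronic energy at B3LYP-D3(BJ)/def2-SVP in the gas phase and every barrier as measured from the minimum at the reactant end of the path. Also, by bond order is meant the Wiberg bond order in the IAO basis.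

Where does the transition state lie? The transition state is reached at 41% of the stretch of the path in which the bonds change. I look at C3-N5 and N7-C1 now: 41% into the stretch of the path in which the bonds change, the electronic energy at B3LYP-D3(BJ)/def2-SVP in the gas phase stands at 27.7 kcal/mol above the minimum at the reactant end of the path; C3-N5 is 1.98 Å long (bond order 0.50), N7-C1 is 2.05 Å long (0.45).

How high is the barrier? I write down a barrier that comes to 27.7 kcal/mol in electronic energy above the minimum at the reactant end of the path at B3LYP-D3(BJ)/def2-SVP in the gas phase. Beside it I write a barrier that comes to 31.2 kcal/mol in electronic energy above the minimum at the reactant end of the path at ωB97M-V/def2-TZVP//B3LYP-D3(BJ)/def2-SVP in the gas phase.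

How far has the change in the breaking bonds got at the transition state? The two breaking bonds have made 53% of their change in bond order at the transition state, on average: by that measure (under 40% early, over 60% late) it is central; where it lies on the way, in per cent of the stretch, is another measure. The path has a single stage.

I walk on along the path and read C3-N5 and N7-C1 again: 74% into the stretch of the path in which the bonds change, the electronic energy at B3LYP-D3(BJ)/def2-SVP in the gas phase stands at 19.2 kcal/mol above the minimum at the reactant end of the path; C3-N5 is 2.46 Å long (bond order 0.15), N7-C1 is 2.39 Å long (0.14).

The point at 74% of that stretch is not the path's end: its energy stands 11.0 kcal/mol above the minimum at the product end of the path. The calculation gives a reaction energy that comes to 8.2 kcal/mol in electronic energy between the minima at the two ends of the path at B3LYP-D3(BJ)/def2-SVP in the gas phase. B3LYP-D3(BJ)/def2-SVP puts this step's reaction energy too high: on the same geometries ωB97M-V/def2-TZVP gives +4.5 kcal/mol.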